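The bonds to make and break are read from the labels of the reaction as drawn: `CC(=O)[C:3]([CH:9]=[CH2:2])=[N+:4]=[N-:1]>>CC(=O)[C:3]1=[CH:9][CH2:2][N:1]=[N:4]1`. As drawn, from left to right, this step is a 1,5-electrocyclisation of a vinyldiazo compound to a 3H-pyrazole.

The reacting part of the reactant is an open chain of five atoms, running N1, N4, C3, C9, C2. C2 is the terminal methylene carbon of the vinyl group, and C9 is its other carbon, which bears one hydrogen. C9 is attached to C3, the diazo carbon. C3 bears no hydrogen: its other two neighbours are the inner nitrogen N4 and the carbonyl carbon of the acetyl group. N4 carries the formal positive charge, and the terminal nitrogen N1 carries the formal negative charge.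

The two ends of the chain, N1 and C2, are the atoms that have to meet. C2-N1 forms, and it is the one new bond of the step. No atom is lost, so reactant and product are isomers. The C2-C9 bond, double in the reactant, drops to a single bond. The C9-C3 bond, single in the reactant, rises to a double bond, and the C3-N4 bond, double in the reactant, drops to a single bond. N4-N1 is drawn double on both sides of the arrow, and the formal charges are absent from the product as drawn.

What is new in the product is a five-membered ring of C3, C9, C2, N1 and N4. In it, C2 bears two hydrogens and N1, C9 bears its one hydrogen, and C3 bears the acetyl group.

On geometries from B3LYP-D3(BJ)/def2-SVP throughout: electronic energies in the gas phase, with barriers from the reactant at its lowest located minimum. At B3LYP/def2-SVP this step's barrier is 28.5 kcal/mol, at B3LYP-D3(BJ)/def2-SVP 28.2 kcal/mol: a move by -0.3 kcal/mol. In its class, 54 steps computed alike, the same change comes to -0.3 kcal/mol in the median and to between -0.7 kcal/mol and -0.1 kcal/mol in eight of ten: this step lies inside that span. A small median move, -0.3 kcal/mol: what counts on a next step of this class computed alike is the allowance, 0.4 kcal/mol around the barrier at B3LYP/def2-SVP with the median added: it held in eight of ten or more of these steps. For this step too the sum came within the allowance: 28.2 kcal/mol, 0.0 kcal/mol from its barrier at B3LYP-D3(BJ)/def2-SVP; with nothing added the two barriers lie 0.3 kcal/mol apart; this step is one of the 54 steps counted.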